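What happens to the bonds when this nitrile meets this nitroso compound, and how high is the climb?

Good question, and we can get a long way by reading the drawing before any number comes in. Here is the reaction: `C[C:5]#[N:6].C=[CH:8][N:1]=O>>C=[CH:8]/[C:5](C)=[N:6]\[N:1]=O`. Take the two molecules one at a time. In `C[C:5]#[N:6]` a methyl group sits on C5, and C5 is joined by a triple bond to N6, which carries nothing else. In `C=[CH:8][N:1]=O` the atom C8 carries a methylene end through a double bond and is also bonded to N1, and N1 in turn carries an oxygen through a double bond. So the nitroso group sits directly on the alkene, and C8 is the atom that links the two.

Now compare the two sides of the arrow. In `C=[CH:8]/[C:5](C)=[N:6]\[N:1]=O` C5 holds the methyl group, the vinyl group through C8, and a double bond to N6, and N6 is bonded to N1, which keeps its oxygen. Two bonds form, C5-C8 and N6-N1, and one breaks, C8-N1, while C5-N6 drops to a double bond. At the transition state the reacting atoms C5, C8, N1 and N6 form a ring of four atoms.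

What should one expect from these structures? The forecaster reasoned that N1 would be the electrophilic site, with a low-lying empty orbital. It reasoned that the lone pair on N6 would be the only nucleophilic site of note. N6 should therefore reach for N1 to start with, so N6-N1 should change before C8-N1. The forecaster pictured two stages: N6-N1 bonding should come first, and C8-N1 should then break while C5-C8 would close. The forecaster judged that the bond breaking would be the costliest part and would define the summit, so the transition state should be late. The forecaster reasoned that a poorly basic nitrogen, a four-center geometry and a strong carbon-nitrogen bond to cut would all add to the barrier.

Now to the calculation. Two conventions come first. Barriers are counted from the complex of the two partners; unless something else is named they are given in electronic energy, in the gas phase, at B3LYP-D3(BJ)/def2-SVP. The bond orders are of Wiberg's kind, in the IAO basis.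

Along the path, keep your eye on three bonds of the ring: the two that form, C5-C8 and N6-N1, and the one that breaks, C8-N1. Begin near the start of the stretch in which they change. 1% into the stretch of the path in which the bonds change, the electronic energy at B3LYP-D3(BJ)/def2-SVP in the gas phase stands at 17.2 kcal/mol above the complex of the two partners; C5-C8 is 2.45 Å long (bond order 0.04), N6-N1 is 2.33 Å long (0.06), C8-N1 is 1.49 Å long (1.00).

Next, find the summit. Where does the transition state lie? The transition state lies at 34% of the stretch of the path in which the bonds change. Look at the same three bonds there. 34% into the stretch of the path in which the bonds change, the electronic energy at B3LYP-D3(BJ)/def2-SVP in the gas phase stands at 46.8 kcal/mol above the complex of the two partners; C5-C8 is 1.79 Å long (bond order 0.56), N6-N1 is 2.01 Å long (0.39), C8-N1 is 1.77 Å long (0.61). At 34% of that stretch the path is not yet at its end: the energy there lies 52.4 kcal/mol above the minimum at the product end of the path. The calculation gives a -5.6 kcal/mol reaction energy in electronic energy between the minima at the two ends of the path at B3LYP-D3(BJ)/def2-SVP in the gas phase.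

How high is the summit, then? The transition state stands at a barrier in electronic energy above the complex of the two partners at B3LYP-D3(BJ)/def2-SVP in the gas phase that comes to 46.8 kcal/mol. Right beside it comes a barrier in electronic energy above the complex of the two partners at ωB97M-V/def2-TZVP//B3LYP-D3(BJ)/def2-SVP in the gas phase that comes to 55.7 kcal/mol. On the height, the blind forecast of 39.0 kcal/mol for the barrier in electronic energy above the complex of the two partners at B3LYP-D3(BJ)/def2-SVP in the gas phase lies 7.8 kcal/mol under the calculated value.

Where on the path does the summit belong? The blind forecast that the transition state would be late does not hold: judged by how far the bond changes have come, the transition state is central.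

Now take the three bonds one at a time. C5-C8 reaches half of its change at 33% of the stretch of the path in which the bonds change, N6-N1 reaches half of its change at 48% of that stretch, and C8-N1 reaches half of its change at 37% of that stretch. As for the sequence, the blind forecast that N6-N1 would change before C8-N1 along the path has the numbers leaning against it: they put C8-N1 ahead, though not by enough on every measure for a firm call. That leaves the shape of the whole path: the forecast that the path would run in two stages does not hold: the path has a single stage.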